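In the sulfenate `CC[C@H:7]([C:8]#[C:2]C)[O:5][S:3]C`, C7 carries an ethyl group, a hydrogen, O5 and the alkyne carbon C8, and it is a stereocentre as drawn. The far alkyne carbon C2 carries a methyl group, and S3, bonded to O5, carries a second methyl group. The reaction is drawn as `CC[C@H:7]([C:8]#[C:2]C)[O:5][S:3]C>>CC[CH:7]=[C:8]=[C:2](C)[S@@:3](C)=[O:5]`. As drawn, from left to right, this step is a [2,3]-sigmatropic rearrangement of a propargylic sulfenate to an allenyl sulfoxide. C2-S3 forms and C7-O5 breaks. C8-C7 rises to a double bond, O5-S3 rises to a double bond, and C2-C8 is drawn double in the product. At the saddle point the reacting atoms C2, C8, C7, O5 and S3 form a ring of five atoms. New in the product `CC[CH:7]=[C:8]=[C:2](C)[S@@:3](C)=[O:5]` is the allene unit running from C7 through C8 to C2, with C2 bearing S3 beside its methyl group and S3, now a stereocentre as drawn, bearing O5 as a sulfoxide oxygen. Electronic energies in the gas phase, barriers from the reactant at its lowest located minimum; both levels on geometries from B3LYP-D3(BJ)/def2-SVP. 20.7 kcal/mol at B3LYP-D3(BJ)/def2-SVP, 15.3 kcal/mol at B3LYP-D3(BJ)/def2-TZVP: this step's barrier moves by -5.4 kcal/mol between the two. The moves of 138 steps computed alike in its class have the median -5.2 kcal/mol; eight of ten of those steps lie between -6.1 kcal/mol and -4.3 kcal/mol: this step lies inside that span. For a next step computed alike, put the B3LYP-D3(BJ)/def2-TZVP barrier at the B3LYP-D3(BJ)/def2-SVP barrier plus the class's median, allowance 0.9 kcal/mol: in the class itself that held for eight of ten or more of the steps. With nothing added this step's barriers at B3LYP-D3(BJ)/def2-SVP and at B3LYP-D3(BJ)/def2-TZVP lie 5.4 kcal/mol apart; the sum comes to 15.5 kcal/mol with the median, 0.2 kcal/mol away: within the allowance. This step is not among the 138 steps counted.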